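What happens to the barrier of one cycloaddition, and to the forming bonds at its transition state, when a single group on the alkene is exchanged?

The cyanomethyl member is drawn as `CC(C)/[CH:4]=[S+:2]/[O-:3].C/[CH:1]=[CH:8]/CC#N>>CC(C)[C@H:4]1[S:2][O:3][C@H:1](C)[C@H:8]1CC#N`. The methoxy member is drawn as `CC(C)/[CH:4]=[S+:2]/[O-:3].CO/[CH:8]=[CH:1]/C>>CO[C@@H:8]1[C@H:4](C(C)C)[S:2][O:3][C@H:1]1C`. In each, C4 of `CC(C)/[CH:4]=[S+:2]/[O-:3]` bonds to C8 of the alkene and O3 bonds to C1, and the atoms C4, S2, O3, C1 and C8 close a ring of five atoms. Two bonds form, C4-C8 and O3-C1, while C4-S2 and C8-C1 each drop to a single bond. The isopropyl group on C4 and the methyl group on C1 are common to both reactions.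

The exchange lies on C8, one of the atoms that takes on a new bond: `C/[CH:1]=[CH:8]/CC#N` carries a cyanomethyl group there, `C/[CH:1]=[CH:8]/OC` a methoxy group. In the cyanomethyl member the atom joined to C8 is a methylene carbon holding the cyano group; in the methoxy member it is an oxygen holding a methyl group. Three things are open. How far does the exchange move the barrier, and in which direction? Does C4-C8, the bond forming at the carbon that carries the group, look different at the two transition states? And what of O3-C1, which closes at the neighbouring alkene carbon?

The setting, unless another is named: electronic energy, ωB97M-V/def2-TZVP//B3LYP-D3(BJ)/def2-SVP, the gas phase, with a barrier measured from the separated molecules. In the calculation, going from the methoxy member to the cyanomethyl member lowers the barrier in electronic energy above the separated molecules at ωB97M-V/def2-TZVP//B3LYP-D3(BJ)/def2-SVP in the gas phase by 3.1 kcal/mol, from 22.7 kcal/mol to 19.6 kcal/mol.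

The group stands on C8. The bond to ask about next is C4-C8, forming at that very carbon. C4-C8 at the transition state of the cyanomethyl member, 2.21 Å, is longer than that bond at the transition state of the methoxy member, 2.12 Å. Then comes O3-C1, one atom away from the varied position. The optimised structures carry both distances: C4-C8 at 2.12 Å and O3-C1 at 2.17 Å at the transition state of the methoxy member, against C4-C8 at 2.21 Å and O3-C1 at 2.18 Å at the transition state of the cyanomethyl member.

How far has each bond come? For that question, the bond orders are of Wiberg's kind, in the IAO basis, at B3LYP-D3(BJ)/def2-SVP. Across the remaining measures, the two members are about the same in the O3-C1 distance, the mean share of their change in bond order that the two forming bonds have made and the synchronicity, all at the transition state. As for the place on the path, the transition state is early in both members.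

The step ends at the ring `CC(C)[C@H]1SO[C@H](C)[C@H]1CC#N` in the cyanomethyl member and at the ring `CO[C@H]1[C@H](C)OS[C@H]1C(C)C` in the methoxy member. Between these ends and their starting molecules, the reaction energy in electronic energy between the separate, relaxed molecules of the two sides at ωB97M-V/def2-TZVP//B3LYP-D3(BJ)/def2-SVP in the gas phase for the cyanomethyl member, -36.3 kcal/mol, is lower than that for the methoxy member, -33.3 kcal/mol.

The same two saddle points also give a second comparison of barriers: the barrier in electronic energy above the separated molecules at B3LYP-D3(BJ)/def2-SVP in the gas phase for the cyanomethyl member, 8.4 kcal/mol, is lower than that for the methoxy member, 10.4 kcal/mol.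

Does the C4-C8 distance at the transition state go along with the barrier in this pair?

In this pair the lower barrier in electronic energy above the separated molecules at ωB97M-V/def2-TZVP//B3LYP-D3(BJ)/def2-SVP in the gas phase goes with the longer C4-C8 distance at the transition state.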